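Look at the two molecules as drawn before anything else. In `CC(=O)[C:4]#[N+:2][N-:1]C` the carbon C4 bears an acetyl group and is triply bonded to N2, which carries the formal positive charge. N1, next to it, carries the formal negative charge and a methyl group. In `C[C:7]#[C:3]Br` the triple bond runs between C7, which bears a methyl group, and C3, which bears the bromine atom.

What has to happen to reach `CC(=O)[c:4]1[n:2][n:1](C)[c:7](C)[c:3]1Br`? Two bonds form: C4-C3 is a new bond, and N1-C7 is a new bond. That places the bromine-bearing carbon beside the acetyl-bearing carbon, and the two methyl groups on neighbouring ring positions. The product as drawn is a five-membered ring that holds two nitrogen atoms.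

And the saddle point? There the reacting atoms form a ring of five atoms.

Now the questions that the drawing leaves open. How high is the barrier of this step? How much does the number depend on the level at which the energy is evaluated? Before you read any energy you need the convention: the level is B3LYP-D3(BJ)/def2-SVP in the gas phase and the energies are given in electronic energy, unless something else is named; a barrier is counted from the separated molecules. The geometries were optimised at that level, and every other level is a single point on them.

Start with the geometry's own level, where the climb to the saddle point appears as a barrier of 7.3 kcal/mol in electronic energy above the separated molecules at B3LYP-D3(BJ)/def2-SVP in the gas phase. Take the next level and you get a barrier of 7.7 kcal/mol in electronic energy above the separated molecules at PBE0-D3(BJ)/def2-SVP//B3LYP-D3(BJ)/def2-SVP in the gas phase. A third level yields a barrier of 10.8 kcal/mol in electronic energy above the separated molecules at ωB97X-D/def2-SVP//B3LYP-D3(BJ)/def2-SVP in the gas phase. With the second basis set the result is a barrier of 13.2 kcal/mol in electronic energy above the separated molecules at ωB97X-D/def2-TZVP//B3LYP-D3(BJ)/def2-SVP in the gas phase.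

What about the two sides of the step? The calculation gives a reaction energy in electronic energy between the separate, relaxed molecules of the two sides at B3LYP-D3(BJ)/def2-SVP in the gas phase that comes to -115.0 kcal/mol. Next comes a reaction energy in electronic energy between the separate, relaxed molecules of the two sides at PBE0-D3(BJ)/def2-SVP//B3LYP-D3(BJ)/def2-SVP in the gas phase that comes to -125.1 kcal/mol. Then you have a reaction energy in electronic energy between the separate, relaxed molecules of the two sides at ωB97X-D/def2-SVP//B3LYP-D3(BJ)/def2-SVP in the gas phase that comes to -123.5 kcal/mol. The remaining value is a reaction energy in electronic energy between the separate, relaxed molecules of the two sides at ωB97X-D/def2-TZVP//B3LYP-D3(BJ)/def2-SVP in the gas phase that comes to -114.7 kcal/mol.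

Now set each barrier against that of the geometry's own level, in the same order. Going from B3LYP-D3(BJ)/def2-SVP to PBE0-D3(BJ)/def2-SVP//B3LYP-D3(BJ)/def2-SVP, in electronic energy in the gas phase, moves the barrier, counted from the separated molecules, by 0.4 kcal/mol, which counts as about the same. Going from B3LYP-D3(BJ)/def2-SVP to ωB97X-D/def2-SVP//B3LYP-D3(BJ)/def2-SVP, in electronic energy in the gas phase, raises the barrier, counted from the separated molecules, by 3.5 kcal/mol. Going from B3LYP-D3(BJ)/def2-SVP to ωB97X-D/def2-TZVP//B3LYP-D3(BJ)/def2-SVP, in electronic energy in the gas phase, raises the barrier, counted from the separated molecules, by 5.9 kcal/mol.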